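Take the groups next to the metal first, in the step you asked about: `[Pd+:5]<-1([C@@H:2](C(OC)=O)[CH2:3]c2c(-n3ccc(cc3)=O)cc3c(c2)[nH]c(=O)n(O)c3=O)<-[P:4](C)(c2ccccc2[P:6]1(C)C)C>>[PdH+:5]<-1<-2(<-[CH:2](C(=O)OC)=[CH:3]2c2c(-n3ccc(cc3)=O)cc3c(=O)n(c(=O)[nH]c3c2)O)<-[P:4](C)(C)c2ccccc2[P:6]1(C)C`

In the starting complex Pd5 carries bis(dimethylphosphino)benzene, and C2, carrying a methyl ester, sits on the same metal. The drawing omits it, but at the start H3 and C3 are already held by Pd5, an agostic contact. C3 also bears a fused ring system with a pyridone attached. The system carries one positive charge, and the counterion was left out. The change drawn is a beta-hydride elimination at cationic palladium. By the drawing, Pd5-H3 forms, and C3-H3 breaks; C3 joins Pd5 as part of the bound alkene. Both energies and geometries are those of the neural network potential OrbMol v2.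

A forecaster had the drawing, the type of step and a note on the start, and no number. It reasoned that H3 already lay side-on between C3 and the metal, leaving only a short shift toward Pd5 while C2 and C3 tilted into a side-on alkene. On an electron-hungry cation with a rigid chelate, where no ligand had to leave, that climb looked shallow. It then charged some cost to the ester on C2, which strengthened the metal-carbon bond and left a poor alkene donor, and to the new hydride, which had to sit opposite P4, itself a strong donor that loosens whatever lies across from it. It credited the aryl group on C3 with easing the climb a little by sharing the forming double bond and supporting positive charge as the hydride left, though the pyridone twisted the ring and limited that help. It therefore pictured a mildly uphill step with a late saddle point, a small way back, H3 almost fully on the metal and C3-H3 well stretched.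

Now turn to the calculation. The other steps of the cycle were not computed. It follows the atoms through the starting form, the top of the barrier and the final form. OrbMol v2 approximates ωB97M-V/def2-TZVPD; a small network trained at that level on like steps corrected the electronic energies. Take the energies first, the heart of your question. Barriers start from the first minimum, in gas-phase electronic energy. The step faces an activation barrier of 7.5 kcal/mol. The barrier rests on a single starting conformer. The step ends 5.8 kcal/mol above its start. On the barrier the forecaster offered 6.0 kcal/mol, which is 1.5 kcal/mol too low, and the guess for the end minus the start, 4.0 kcal/mol, lay 1.8 kcal/mol too low. One barrier of the step, forward or back, lies near the method's error. Electronic energies include no zero-point energy, and a hydrogen moves in this step.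

Follow H3 next, the atom that travels. C3-H3 is 1.17 Å in the starting form and 1.75 Å at the top of the barrier, and for C3-H3 in the transition structure the forecast stood at 1.52 Å, 0.23 Å too short. Pd5-H3 passes from 1.60 Å at the top of the barrier to 1.58 Å in the final form, and the forecast of 1.60 Å for Pd5-H3 at the saddle point met the computed value. Then look at the carbon frame around it. Pd5-C3 goes from 2.40 Å in the starting form to 2.27 Å at the top of the barrier. In the starting form C2-C3 is 1.50 Å, at the top of the barrier 1.41 Å, in the final form 1.38 Å, and Pd5-C2 is 2.05 Å in the starting form, 2.15 Å at the top of the barrier and 2.23 Å in the final form. The chelate responds on the metal's other side. Pd5-P4 is 2.25 Å in the starting form, 2.33 Å at the top of the barrier and 2.37 Å in the final form, and in the starting form Pd5-P6 is 2.34 Å, at the top of the barrier 2.27 Å, in the final form 2.25 Å. Last comes the arrangement around the metal. On Pd5, C2 lies opposite P6 at the start and the former H3 opposite P4 at the end, and no rearranged form was examined. At the end the two groups on the bound alkene stand on opposite sides of the double bond.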